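The question: what barrier does the step `C[B:4](C)[CH2:1][C:2](c1cccnc1)=[O:9]>>C[B:4](C)[O:9][C:2](c1cccnc1)=[CH2:1]` have, how long are its two changing boron bonds at the transition state, and what does that transition state look like?

The forecaster could see the structures, the bonds that change, the level and the medium; it could see no number of the calculation. The structures can be read as follows. In the reactant, B4 carries two methyl groups and is bonded to the methylene carbon C1. C1 is bonded to the carbonyl carbon C2, and C2 carries the pyridine ring and the doubly bonded oxygen O9. In the product, B4 still carries its two methyl groups but is bonded to O9, and C1 is a methylene end doubly bonded to C2. The bond B4-O9 forms and the bond B4-C1 breaks. C1-C2 rises to a double bond and C2-O9 drops to a single bond. As drawn, from left to right, this step is a 1,3-shift of boron from carbon to oxygen in an alpha-boryl ketone.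

The forecaster pictured B4, C1, C2 and O9 joined in one ring at the transition state. It reasoned that the strong boron-oxygen bond and donation from the oxygen lone pairs would make the product markedly more stable. It argued that a boron with only two methyl groups should be easy for the oxygen to approach. The forecaster concluded that an exothermic shift over a short distance should face a barrier fixed by the cyclic arrangement. The forecaster expected both boron bonds to be stretched beyond their normal lengths at the transition state. It judged that two similarly partial bonds would make that transition state central.

For the energies of this step, energies are given in electronic energy at ωB97M-V/def2-TZVP//B3LYP-D3(BJ)/def2-SVP in the gas phase, unless something else is named, and a barrier is counted from the reactant at its lowest located minimum. The calculation gives an 8.9 kcal/mol barrier in electronic energy above the reactant at its lowest located minimum at ωB97M-V/def2-TZVP//B3LYP-D3(BJ)/def2-SVP in the gas phase. The blind forecast of 17.0 kcal/mol for the barrier in electronic energy above the reactant at its lowest located minimum at ωB97M-V/def2-TZVP//B3LYP-D3(BJ)/def2-SVP in the gas phase came out 8.1 kcal/mol too high. The step as a whole comes with a reaction energy of -15.5 kcal/mol in electronic energy between the separate, relaxed molecules of the two sides at ωB97M-V/def2-TZVP//B3LYP-D3(BJ)/def2-SVP in the gas phase.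

The saddle point itself has a single imaginary frequency of 373i cm-1, and the path runs in one stage. B4-C1 makes up 83% of the stretching of the two forming and breaking bonds in the imaginary mode.

On the carbon side, the path starts with B4-C1 at 1.60 Å at the reactant end of the path and passes through B4-C1 at 1.89 Å at the transition state. The forecast of 2.05 Å for B4-C1 came out 0.16 Å too long. On the oxygen side, the path ends with B4-O9 at 1.38 Å at the product end of the path and passes through B4-O9 at 1.57 Å at the transition state. The forecast of 1.85 Å for B4-O9 came out 0.28 Å too long.

For what comes next, the charges are IAO charges and the bond orders are of Wiberg's kind, in the IAO basis, at B3LYP-D3(BJ)/def2-SVP. The saddle point has B4-O9 with a bond order of 0.71 at the transition state and B4-C1 with a bond order of 0.55. The other pair shows C1-C2 with a bond order of 1.30 and C2-O9 with a bond order of 1.31. At the boron end, the charge runs from B4 with a charge of 0.37 e at the reactant end of the path to B4 with a charge of 0.33 e at the transition state. At the oxygen end, it runs from O9 with a charge of -0.41 e at the reactant end of the path to O9 with a charge of -0.37 e at the transition state.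

B4-O9 has covered 59% of the way to its product bond order, and B4-C1 has covered 43% of the way to its product bond order. The two forming and breaking bonds have made 51% of their change in bond order on average, with a synchronicity of 0.84 at the transition state. As for the look of the transition state, the blind forecast that the transition state would be central holds: this is a central transition state.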